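Which bonds between the labelled atoms have to be made and broken when `O=[C:8]1[CH2:1][C:2](c2cccc(F)c2)=[C:6](Cl)[CH2:9][O:4]1>>O=[C:8]=[O:4].Fc1cccc([C:2](=[CH2:1])[C:6](Cl)=[CH2:9])c1` is read from left to right? The step drawn here, read from left to right, is a retro-hetero-Diels-Alder loss of carbon dioxide from a 3,6-dihydro-2-pyranone to a diene. The bonds that have to break are C1-C8 and C9-O4, two single bonds of the reactant, and no new bond joins atoms that are apart in it. The reactant `O=[C:8]1[CH2:1][C:2](c2cccc(F)c2)=[C:6](Cl)[CH2:9][O:4]1` is a six-membered ring of C8, C1, C2, C6, C9 and O4, with C8 and C9 as the two ring neighbours of O4. C8 carries a carbonyl oxygen outside the ring, and C8 with that oxygen and O4 leaves as carbon dioxide `O=[C:8]=[O:4]`. O4-C8 rises to a double bond. C1-C2 rises to a double bond, and C6-C9 rises to a double bond. The one carbon-carbon double bond of the ring is C2-C6, and it drops to a single bond. The diene `[CH2:9]=[C:6](Cl)[C:2](=[CH2:1])c1cccc(F)c1` is the four-carbon chain C1, C2, C6, C9, with a methylene end at C1 and another at C9. In the reactant C1 and C9 each carry two hydrogens. C2 bears a phenyl group with a fluorine meta to the point of attachment. C6 bears a chlorine atom. The level is B3LYP-D3(BJ)/def2-SVP throughout, and the kind of energy is electronic; the structures are the gas-phase ones throughout, and a solvent model is laid on them in single-point calculations; barriers are heights above the reactant at its lowest located minimum. This step's barrier is 39.5 kcal/mol in the gas phase and 37.6 kcal/mol in a conductor-like polarizable continuum model of acetonitrile, and the shift is -1.9 kcal/mol. Across the 493 steps counted in this class, the shift of the barrier has -2.4 kcal/mol as its median and -4.2 kcal/mol to -0.8 kcal/mol as the span of eight in ten; this step is one of the counted; it lies within that span. Turning to a further step of this class, the class's rule gives that step's barrier in the conductor-like model of acetonitrile as the one in the gas phase less 2.4 kcal/mol; the margin on that is 1.8 kcal/mol, the span's greatest distance from the median; that margin is on the change of medium alone; more than half of the median shift is margin here (1.8 kcal/mol of 2.4 kcal/mol): the direction carries to a further step, the size much less so. Taking this step as the case, 39.5 kcal/mol less 2.4 kcal/mol is 37.1 kcal/mol, while the conductor-like model of acetonitrile gives 37.6 kcal/mol, a distance of 0.5 kcal/mol, inside the margin; the barrier in the gas phase, left as it is, lies 1.9 kcal/mol from the value computed in the conductor-like model of acetonitrile.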